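`[O:7]=[CH2:9].C=N[CH:6]([NH2:1])[CH2:8]C`

Let us draw the ring of six reacting atoms on the board: N1, H1, O7, C9, C8, C6, and back to N1. The reaction of the methylideneamino member is `[O:7]=[CH2:9].C=N[CH:6]([NH2:1])[CH2:8]C>>[H]/[N:1]=[CH:6]/N=C.C[CH2:8][CH2:9][OH:7]`, and that of the isopropenyl member is `[O:7]=[CH2:9].C=C(C)[CH:6]([NH2:1])[CH2:8]C>>[H]/[N:1]=[CH:6]/C(=C)C.C[CH2:8][CH2:9][OH:7]`. Formaldehyde, `[CH2:9]=[O:7]`, is common to both. Reading round the ring from the drawn structures: C9-C8 forms, O7-H1 forms, C8-C6 breaks, H1-N1 breaks. In the products we have propanol and an imine.

What do we change? Only the group on C6. In `C=N[CH:6]([NH2:1])[CH2:8]C` it is a methylideneamino group, bound to C6 through nitrogen; in `C=C(C)[CH:6]([NH2:1])[CH2:8]C` it is an isopropenyl group, bound through carbon. The varied group sits directly on an atom that gives up a bond, C6, and one atom away from both C8 and N1. It is part of neither the ring nor the alcohol product; it remains on the imine fragment.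

So we have questions. How high is each barrier? How far has each bond of the ring come at each saddle point? Where does charge sit on C6 and C8?

Before any number goes on the board, the conventions: energies are given in electronic energy at B3LYP-D3/TZVP in the gas phase, unless something else is named, and a barrier is counted from the separate reactants, each as the data set optimised it on its own. The energies are the RGD1 data set's own, at B3LYP-D3/TZVP; the set assigned each saddle point to its reaction with a trained classifier and reports no path followed from any of them at a DFT level; bond orders and charges are ours, at B3LYP-D3(BJ)/def2-SVP on the data set's geometries. On the barriers themselves, from the isopropenyl member to the methylideneamino member the barrier in electronic energy at B3LYP-D3/TZVP in the gas phase (above the separate reactants, each as the data set optimised it on its own) goes up by 5.2 kcal/mol, from 53.2 kcal/mol to 58.4 kcal/mol.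

Now the saddle points, and for that we note that charges are IAO charges and bond orders are Wiberg bond orders in the IAO basis, at B3LYP-D3(BJ)/def2-SVP on the data set's geometries. The group stands on C6. The bond we ask about at the start is C8-C6, set against its partner at C8. In the calculation, at the transition state of the methylideneamino member, C9-C8 is less advanced than C8-C6, and at the transition state of the isopropenyl member, C9-C8 is less advanced than C8-C6. Next we set C8-C6 against the two bonds to hydrogen. For one member, at the transition state of the methylideneamino member, O7-H1 is less advanced than C8-C6, and at the transition state of the methylideneamino member, C8-C6 is further along than H1-N1. For the other, C8-C6 is further along than O7-H1 at the transition state of the isopropenyl member, and at the transition state of the isopropenyl member, H1-N1 is less advanced than C8-C6. Then the new carbon-carbon bond against the hydrogen transfer: C9-C8 is further along than O7-H1 at the transition state of the methylideneamino member, and at the transition state of the isopropenyl member, O7-H1 is less advanced than C9-C8.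

Where on the whole does each saddle point lie? The computed bond orders say that the transition state is early in both members. A good deal of the ring gives one answer for both: the two members are about the same in the mean share of their change in bond order that the four forming and breaking bonds have made, the charge on N1, the charge on H1, the charge on O7, the charge on C9 and the synchronicity, all at the transition state. And where does the step finish in energy? Here the reaction energy in electronic energy at B3LYP-D3/TZVP in the gas phase (between the molecules of the two sides, each as the data set optimised it on its own) for the isopropenyl member, -4.1 kcal/mol, and that for the methylideneamino member, -4.5 kcal/mol, are about the same.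

That leaves the two carbon atoms of the breaking bond. On the atom that carries the varied group, the charge on C6 at the transition state of the isopropenyl member, 0.06 e, is more negative than that at the transition state of the methylideneamino member, 0.16 e. On its neighbour, the carbon handed over to formaldehyde, the charge on C8 at the transition state of the methylideneamino member, -0.44 e, is more negative than that at the transition state of the isopropenyl member, -0.38 e.

Which charge on C8 goes with the lower barrier in this pair?

In this pair the lower barrier in electronic energy at B3LYP-D3/TZVP in the gas phase goes with the less negative charge on C8 at the transition state.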